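`C[C:1]1(C)[CH:3]=[C:9](c2cc(F)cc(F)c2)[CH:2]=[CH:5][S:4]1>>C[C:1](C)=[CH:3]/[C:9](c1cc(F)cc(F)c1)=[CH:2]\[CH:5]=[S:4]`

`CC(C)O[C:9]1=[CH:3][C:1](C)(C)[S:4][CH:5]=[CH:2]1>>CC(C)O/[C:9]([CH:3]=[C:1](C)C)=[CH:2]/[CH:5]=[S:4]`

The pair shown is made of two reactions of a single class: each time, from left to right as drawn, a six-electron ring opening of a 2H-thiopyran, in which the bond from sulfur to the saturated ring carbon breaks, to an open-chain thiocarbonyl compound with a cis middle double bond.

In both members the same six atoms carry the change, linked in the sequence C1, C3, C9, C2, C5, S4. On the left-hand side of each reaction stands a six-membered ring containing sulfur: the bond S4-C1 closes it, C1 is the saturated ring carbon with two methyl groups, and the double bonds lie at C3-C9 and C2-C5. On the right-hand side stands an open chain. The bond S4-C1 breaks. C1-C3, C9-C2 and S4-C5 each rise to a double bond, and C3-C9 and C2-C5 each drop to a single bond. C5 and S4 make up the thiocarbonyl group at one end of the chain; C1, with its two methyl groups, is the carbon at the other end.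

The one group that is changed is the substituent on C9. The 3,5-difluorophenyl member has a 3,5-difluorophenyl group there, joined through a ring carbon; the isopropoxy member has an isopropoxy group, joined through its oxygen atom. On each side of each reaction the group stands on C9, an atom whose bonds to C3 and C2 both change. C9 lies two bonds from C1 and three bonds from S4 through C2 and C5, and the group stands on neither atom of the bond that breaks.

The four reaction energies are computed at B3LYP-D3(BJ)/def2-SVP for the gas phase; right-hand side less left-hand side, taken between the reactant and the product, each at its lowest located minimum: that is either member's reaction energy; lower means further towards the negative; at 1.0 kcal/mol or less apart, two reaction energies are too close to call; the four numbers rest on the structures optimised at B3LYP-D3(BJ)/def2-SVP, on which the harmonic frequencies are computed at the same level; each free energy is that of ideal gases at 1 atm and 298.15 K. In electronic energy the reaction energy of the 3,5-difluorophenyl member is 13.2 kcal/mol and that of the isopropoxy member 9.6 kcal/mol; the difference comes to 3.6 kcal/mol, and the lower value belongs to the isopropoxy member. The reaction energies in free energy are 10.7 kcal/mol (the 3,5-difluorophenyl member) and 7.3 kcal/mol (the isopropoxy member), so that the isopropoxy member lies 3.4 kcal/mol lower. On paper, the isopropoxy member's reaction forwards and the 3,5-difluorophenyl member's backwards add up to an exchange, whose energy is the isopropoxy member's reaction energy less the 3,5-difluorophenyl member's. The shifts from electronic energy to free energy are -2.5 kcal/mol (the 3,5-difluorophenyl member) and -2.3 kcal/mol (the isopropoxy member): the difference goes from -3.6 kcal/mol to -3.4 kcal/mol, a change of 0.2 kcal/mol. From 205 reactions of this class 222 pairs were formed and counted: 0.3 kcal/mol is the median size of a difference's change, 2.8 kcal/mol that of a reaction energy's shift; in eight pairs out of ten the change is 0.6 kcal/mol or less; for the 181 pairs that can be ranked in electronic energy, the ranking in free energy is the same in 171, reversed in none and too close to call in 10; the pairs counted for the class include this pair. In the case of one more pair from this class, carry the difference in electronic energy over unchanged; eight times out of ten the difference in free energy lies within 0.6 kcal/mol of that; the ranking is kept in 171 of 181 ranked pairs; single reaction energies are shifted at least twice as much, 2.8 kcal/mol against 0.3 kcal/mol in the median; whether the harmonic treatment is right in itself, these counts do not say. This pair's own difference changes by 0.2 kcal/mol between the two settings, within the rule's 0.6 kcal/mol; the ranking is the same both times: the isopropoxy member lies lower in electronic energy and in free energy.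

How often such an estimate holds was counted on some computed cases of the class; for further cases it may hold less often.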